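A: In `C/[N:9]=[CH:5]/[N-:8][N+:3]#[C:4]c1ccoc1>>C[n:9]1[cH:5][n:8][n:3][c:4]1-c1ccoc1`, a methyl group sits on N9 and a furan ring on C4, and C5, next to N9, carries one hydrogen.

B: What joins N9 to C4 on the left?

A: A chain through C5, N8 and N3. N8 carries the formal minus charge, N3 carries the formal plus charge, and N3 is drawn with a triple bond to C4.

B: And on the right?

A: C4-N9 is the new bond. It closes a five-membered ring of C4, N3, N8, C5 and N9, with the furan ring still on C4 and the methyl group still on N9. The product is drawn with no formal charges.

B: Does any hydrogen change place?

A: None does: C5 carries its one hydrogen on both sides.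

B: How do you class the step?

A: As drawn, from left to right, this step is a ring closure of an N-imidoyl nitrile imine to a 4H-1,2,4-triazole.

B: Which level found the geometry?

A: The saddle point and the minima on both sides were optimised at B3LYP-D3(BJ)/def2-SVP, and every other level here is a single point on those structures.

B: Two questions, then. How high is the barrier at that level, and how far does its value differ at the others?

A: Unless something else is named, an energy here is an electronic energy at B3LYP-D3(BJ)/def2-SVP in the gas phase and a barrier is counted from the minimum at the reactant end of the path. The calculation finds a 6.3 kcal/mol barrier at B3LYP-D3(BJ)/def2-SVP in the gas phase, in electronic energy, above the minimum at the reactant end of the path.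

B: And the step as a whole?

A: It carries a -54.2 kcal/mol reaction energy at B3LYP-D3(BJ)/def2-SVP in the gas phase, in electronic energy, between the minima at the two ends of the path.

B: Take the same basis set next. What comes from B3LYP/def2-SVP?

A: That level gives a 7.8 kcal/mol barrier at B3LYP/def2-SVP//B3LYP-D3(BJ)/def2-SVP in the gas phase, in electronic energy, above the minimum at the reactant end of the path. For the whole step there is a -51.2 kcal/mol reaction energy at B3LYP/def2-SVP//B3LYP-D3(BJ)/def2-SVP in the gas phase, in electronic energy, between the minima at the two ends of the path. In electronic energy in the gas phase, the change from B3LYP-D3(BJ)/def2-SVP to B3LYP/def2-SVP//B3LYP-D3(BJ)/def2-SVP raises the barrier, counted from the minimum at the reactant end of the path, by 1.5 kcal/mol.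

B: Now the other basis set, with B3LYP-D3(BJ)/def2-TZVP?

A: The saddle point now stands at a 6.3 kcal/mol barrier at B3LYP-D3(BJ)/def2-TZVP//B3LYP-D3(BJ)/def2-SVP in the gas phase, in electronic energy, above the minimum at the reactant end of the path. The step carries a -52.4 kcal/mol reaction energy at B3LYP-D3(BJ)/def2-TZVP//B3LYP-D3(BJ)/def2-SVP in the gas phase, in electronic energy, between the minima at the two ends of the path. In electronic energy in the gas phase, the change from B3LYP-D3(BJ)/def2-SVP to B3LYP-D3(BJ)/def2-TZVP//B3LYP-D3(BJ)/def2-SVP moves the barrier, counted from the minimum at the reactant end of the path, by 0.0 kcal/mol: the two values count as about the same.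

B: On to another functional: M06-2X/def2-TZVP?

A: Here we have a 7.3 kcal/mol barrier at M06-2X/def2-TZVP//B3LYP-D3(BJ)/def2-SVP in the gas phase, in electronic energy, above the minimum at the reactant end of the path. Beside it stands a -58.8 kcal/mol reaction energy at M06-2X/def2-TZVP//B3LYP-D3(BJ)/def2-SVP in the gas phase, in electronic energy, between the minima at the two ends of the path. In electronic energy in the gas phase, the change from B3LYP-D3(BJ)/def2-SVP to M06-2X/def2-TZVP//B3LYP-D3(BJ)/def2-SVP moves the barrier, counted from the minimum at the reactant end of the path, by 1.0 kcal/mol: the two values count as about the same.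

B: And the remaining one, ωB97X-D/def2-TZVP?

A: This level yields a 6.2 kcal/mol barrier at ωB97X-D/def2-TZVP//B3LYP-D3(BJ)/def2-SVP in the gas phase, in electronic energy, above the minimum at the reactant end of the path. Its value for the whole step is a -60.3 kcal/mol reaction energy at ωB97X-D/def2-TZVP//B3LYP-D3(BJ)/def2-SVP in the gas phase, in electronic energy, between the minima at the two ends of the path. In electronic energy in the gas phase, the change from B3LYP-D3(BJ)/def2-SVP to ωB97X-D/def2-TZVP//B3LYP-D3(BJ)/def2-SVP moves the barrier, counted from the minimum at the reactant end of the path, by 0.1 kcal/mol: the two values count as about the same.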